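Start with what sits on the reacting atoms in `Brc1ccc([C:8]2=[CH:5][C@@H:7]3O[C@H:6]2[CH:4]=[CH:2]3)cc1>>Brc1ccc([C:8]#[CH:5])cc1.o1[cH:7][cH:2][cH:4][cH:6]1`: C8 carries a phenyl ring with bromine opposite the point of attachment, and C5, C7, C6, C4 and C2 each carry one hydrogen.

As drawn, from left to right, this step is a retro-Diels-Alder loss of an alkyne from a 7-oxanorbornadiene to a furan.

What is the reactant, then? It is a bicycle of carbon atoms and one oxygen. C6 and C7 are the two ring-junction carbons, and three links run between them: the oxygen alone, the pair C8 and C5 joined by a double bond, and the pair C4 and C2 joined by a double bond. C6 is bonded to C8 and C4, and C7 is bonded to C5 and C2. Now count the rings: the oxygen belongs to two five-membered rings, and the carbons alone make up a six-membered ring. What tells the two double bonds apart? The aryl group stands on C8, whereas the pair C4 and C2 carries hydrogens alone.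

Which bonds change? Two bonds break, C7-C5 and C6-C8. These are the only links between the pair C8 and C5 and the rest of the bicycle, so that pair leaves as a separate molecule. No new bond joins atoms that were apart; the remaining changes are changes of order. C8-C5 rises to a triple bond. C7-C2 rises to a double bond, and so does C4-C6. C2-C4 drops to a single bond.

And what comes out? The alkyne `[CH:5]#[C:8]c1ccc(Br)cc1` ends in C5, which bears one hydrogen, and C8 bears the aryl group; the furan `[cH:4]1[cH:2][cH:7]o[cH:6]1` is the five-membered ring of the oxygen, C7, C2, C4 and C6, with one hydrogen on each of those four carbons.

Counted from the reactant at its lowest located minimum; in this class one molecule passes through the saddle point; all at B3LYP-D3(BJ)/def2-SVP in the gas phase, the geometries and harmonic frequencies too.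

The energy that vibrations keep at absolute zero, the zero-point energy, differs between starting point and saddle point: that difference is added.

This reaction's barrier: 35.2 kcal/mol in electronic energy, 32.3 kcal/mol with zero-point energy; the correction is -2.9 kcal/mol.

Over 196 counted reactions of the class: a median of -2.9 kcal/mol, -3.4 kcal/mol to -2.3 kcal/mol for four in five.

What to try on a further reaction of the class: take off 2.9 kcal/mol, allow a margin of 0.6 kcal/mol; at least four cases in five stayed inside that.

For this reaction the median correction gives 32.3 kcal/mol, the computed barrier 32.3 kcal/mol: a gap of 0.0 kcal/mol, inside the margin.

How often such an estimate holds was counted on some computed cases of the class; for further cases it may hold less often.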